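How far does the barrier of this step depend on the level of theory?

Let us start with the two molecules and leave the energies aside for a moment. In `C[C:3]#[C:5]c1c(F)c(F)c(F)c(F)c1F` the triple bond joins C3, which carries a methyl group, to C5, which carries a pentafluorophenyl ring. In `[CH2:2]=[S+:9][O-:6]` the methylene carbon C2 sits on S9, and S9 also carries O6; sulfur has the formal plus charge and oxygen the formal minus charge. Now put the two side by side and draw the product: `[CH2:2]=[S+:9][O-:6].C[C:3]#[C:5]c1c(F)c(F)c(F)c(F)c1F>>C[C:3]1=[C:5](c2c(F)c(F)c(F)c(F)c2F)[CH2:2][S:9][O:6]1`. The step drawn here, read from left to right, is a 1,3-dipolar cycloaddition of a sulfine (a thiocarbonyl oxide) to an alkyne.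

Read the two sides against each other. C2-C5 forms at one end of the alkyne, and O6-C3 forms at the other. So the methylene carbon ends up on the carbon with the ring, and the oxygen on the carbon with the methyl group. C2-S9, drawn double, drops to a single bond. C5-C3 is drawn triple on the left and double on the right. The product holds a ring of five atoms: C3, C5, C2, S9 and O6.

At the saddle point the reacting atoms form a ring of five atoms. That saddle point and the minima on both sides were optimised at B3LYP-D3(BJ)/def2-SVP. Every other level here is a single point on those geometries.

Your question now splits up. How high is the barrier at the level of the geometries? What does it come to with another basis set? What does it come to with another functional? And what is the reaction energy at each?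

What follows is electronic energy at B3LYP-D3(BJ)/def2-SVP in the gas phase wherever nothing else is named, with each barrier counted from the separated molecules. The calculation gives a barrier in electronic energy above the separated molecules at B3LYP-D3(BJ)/def2-SVP in the gas phase that comes to 12.0 kcal/mol. For the step as a whole it gives a -65.0 kcal/mol reaction energy in electronic energy between the separate, relaxed molecules of the two sides at B3LYP-D3(BJ)/def2-SVP in the gas phase.

Take the basis set next, keeping the functional of the geometries. On those same geometries the calculation yields a barrier in electronic energy above the separated molecules at B3LYP-D3(BJ)/def2-TZVP//B3LYP-D3(BJ)/def2-SVP in the gas phase that comes to 19.7 kcal/mol. Beside that barrier stands a -45.7 kcal/mol reaction energy in electronic energy between the separate, relaxed molecules of the two sides at B3LYP-D3(BJ)/def2-TZVP//B3LYP-D3(BJ)/def2-SVP in the gas phase. In electronic energy in the gas phase, the change from B3LYP-D3(BJ)/def2-SVP to B3LYP-D3(BJ)/def2-TZVP//B3LYP-D3(BJ)/def2-SVP raises the barrier, counted from the separated molecules, by 7.7 kcal/mol.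

Now take the functional, keeping the basis set of the geometries. Again on those same geometries, the calculation arrives at a barrier in electronic energy above the separated molecules at PBE0-D3(BJ)/def2-SVP//B3LYP-D3(BJ)/def2-SVP in the gas phase that comes to 11.8 kcal/mol. The step as a whole carries a -72.1 kcal/mol reaction energy in electronic energy between the separate, relaxed molecules of the two sides at PBE0-D3(BJ)/def2-SVP//B3LYP-D3(BJ)/def2-SVP in the gas phase. In electronic energy in the gas phase, the change from B3LYP-D3(BJ)/def2-SVP to PBE0-D3(BJ)/def2-SVP//B3LYP-D3(BJ)/def2-SVP moves the barrier, counted from the separated molecules, by 0.2 kcal/mol, which counts as about the same.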